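`CC(=O)/[CH:2]=[S+:1]/[O-:7].C[C:9]#[C:3]Br`

Ring first, five atoms in it: C2, S1, O7, C9, C3. Written out with those labels, the reaction is `CC(=O)/[CH:2]=[S+:1]/[O-:7].C[C:9]#[C:3]Br>>CC(=O)[C@@H:2]1[S:1][O:7][C:9](C)=[C:3]1Br`. On the left stands the sulfine, `CC(=O)/[CH:2]=[S+:1]/[O-:7]`: C2 carries a hydrogen and the acetyl group and is doubly bonded to S1, S1 has a formal plus charge, and O7 on S1 has a formal minus charge. Its partner is the alkyne `C[C:9]#[C:3]Br`, with a triple bond C3-C9, a bromine atom on C3 and a methyl group on C9. The product is `CC(=O)[C@@H]1SOC(C)=C1Br`. As drawn, from left to right, this step is a 1,3-dipolar cycloaddition of a sulfine (a thiocarbonyl oxide) to an alkyne. This sulfine has two forms, and this step starts from the one with the larger group on carbon across from the oxygen; its barrier and reaction energy count from that form alone.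

Reading the drawing: C2-C3 forms, joining the carbon with the acetyl group to the carbon with the bromine. O7-C9 forms as well, joining the oxygen to the carbon with the methyl group. So S1 stays in the new ring between C2 and O7, and the ring closes through C3 and C9. C2-S1 drops to a single bond. C3-C9 is drawn as a double bond on the right, still with its bromine atom and its methyl group, and the formal charges are gone.

What I want from the path: where the transition state lies, how high it stands, and how far the two forming bonds have come there. For the energies, the setting, unless another is named: electronic energy, B3LYP-D3(BJ)/def2-SVP, the gas phase, with a barrier measured from the complex of the two partners. On bond orders, by bond order is meant the Wiberg bond order in the IAO basis.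

Where does the transition state lie? 35% of the stretch of the path in which the bonds change lies before the transition state. The pairs to look at there are C2 with C3 and O7 with C9, and the calculation has it that the point at 35% of the stretch of the path in which the bonds change has an electronic energy at B3LYP-D3(BJ)/def2-SVP in the gas phase of 19.6 kcal/mol above the complex of the two partners, with 2.22 Å for C2-C3 (bond order 0.33), 2.22 Å for O7-C9 (0.26).

How high is the barrier? The calculation gives a 19.6 kcal/mol barrier at B3LYP-D3(BJ)/def2-SVP in the gas phase, in electronic energy, above the complex of the two partners. Right beside it stands a 26.8 kcal/mol barrier at ωB97M-V/def2-TZVP//B3LYP-D3(BJ)/def2-SVP in the gas phase, in electronic energy, above the complex of the two partners.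

How far have the forming bonds C2-C3 and O7-C9 come at the transition state, on the scale from early to late? At the transition state the two forming bonds stand, on average, at 28% of their change in bond order; under 40% counts as early and over 60% as late, so it is early; the per cent of the stretch measures something else, the place on the way. The path has a single stage.

Staying with C2-C3 and O7-C9, the point at 97% of the stretch of the path in which the bonds change has an electronic energy at B3LYP-D3(BJ)/def2-SVP in the gas phase of 37.9 kcal/mol below the complex of the two partners, with 1.57 Å for C2-C3 (bond order 0.97), 1.46 Å for O7-C9 (0.97). At 97% of that stretch the path is not yet at its end: the energy there lies 23.2 kcal/mol above the minimum at the product end of the path. The step comes out with a reaction energy of -61.1 kcal/mol at B3LYP-D3(BJ)/def2-SVP in the gas phase, in electronic energy, between the minima at the two ends of the path. A basis as small as def2-SVP describes oxidised sulfur poorly. This step's reaction energy is better taken from ωB97M-V/def2-TZVP, which on the same geometries gives -54.0 kcal/mol.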